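`N#Cc1ccc([N:8]=[N+:4]=[N-:7])cc1.COC[CH:3]=[CH2:5]>>COC[C@@H:3]1[N:8](c2ccc(C#N)cc2)[N:4]=[N:7][CH2:5]1`

`CC(C)(C)[N:8]=[N+:4]=[N-:7].COC[CH:3]=[CH2:5]>>COC[C@H:3]1[N:8](C(C)(C)C)[N:4]=[N:7][CH2:5]1`

The two reactions shown share their class: either one, taken from left to right as drawn, is a 1,3-dipolar cycloaddition of an azide to an alkene.

The single change between the two reactions is the group on N8: a 4-cyanophenyl group in the 4-cyanophenyl member, a tert-butyl group in the tert-butyl member. The left-hand side of each member holds two separate molecules: an azide with the chain N8, N4, N7, and an alkene whose double bond joins C3 to C5 and which carries a methoxymethyl group on C3. The right-hand side of each member holds one molecule with a ring of five atoms: C3, N8, N4, N7 and C5. That ring contains two bonds absent from the left-hand side, N8-C3 and N7-C5. N8-N4 drops to a single bond, and C3-C5 drops to a single bond. The formal positive charge on N4 and the formal negative charge on N7 are gone from the right-hand side. The changed group sits directly on N8, an atom whose bonds change, on both sides: on the left-hand side N8 is the azide end that carries it, and on the right-hand side N8 is a ring atom bonded to the group, N4 and C3. The 4-cyanophenyl group is joined to N8 through a ring carbon, and its cyano group, para to that carbon, stands further off. The tert-butyl group is joined to N8 through its central carbon, which carries three methyl groups.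

The same structures, those optimised at B3LYP-D3(BJ)/def2-SVP, are used at both levels; the reaction energies compared are electronic ones, for the gas phase; both reaction energies are defined alike: the difference between the separate, relaxed molecules of the two sides, with the left-hand side subtracted; a difference of 1.0 kcal/mol or less is too close to call; above that, the lower reaction energy is the more negative or less positive one. At B3LYP-D3(BJ)/def2-SVP the reaction energy of the 4-cyanophenyl member is -31.0 kcal/mol and that of the tert-butyl member -28.1 kcal/mol; the 4-cyanophenyl member's reaction energy is the lower of the two, by 2.9 kcal/mol. The reaction energies at ωB97M-V/def2-TZVP are -33.4 kcal/mol (the 4-cyanophenyl member) and -29.5 kcal/mol (the tert-butyl member), so that the 4-cyanophenyl member lies 3.9 kcal/mol lower. Subtracting the 4-cyanophenyl member's reaction energy from the tert-butyl member's gives the energy of a formal exchange: the tert-butyl member's reaction forwards, the 4-cyanophenyl member's backwards. Between B3LYP-D3(BJ)/def2-SVP and ωB97M-V/def2-TZVP the shifts in reaction energy are -2.4 kcal/mol for the 4-cyanophenyl member, -1.4 kcal/mol for the tert-butyl member; the difference was +2.9 kcal/mol and becomes +3.9 kcal/mol: a change of 1.0 kcal/mol. The count for this class covers 490 pairs built from 505 reactions: the median sizes are 2.9 kcal/mol for the shift of a reaction energy and 0.4 kcal/mol for the change of a difference; in eight pairs out of ten the change stays at 0.9 kcal/mol or less; for the 350 pairs that can be ranked at B3LYP-D3(BJ)/def2-SVP, the ranking at ωB97M-V/def2-TZVP is the same in 297, reversed in 3 and too close to call in 50; this pair was itself counted. On a further pair from this class, take the difference as it stands at B3LYP-D3(BJ)/def2-SVP and use that value at ωB97M-V/def2-TZVP: eight pairs out of ten stay within 0.9 kcal/mol; the ranking is kept in 297 of 350 ranked pairs; for a single reaction energy the median shift is 2.9 kcal/mol, two times the difference's 0.4 kcal/mol or more; the counts compare one setting with the other and give no verdict on either level. This pair's own difference changes by 1.0 kcal/mol between the two settings, outside the rule's 0.9 kcal/mol; the 4-cyanophenyl member stays the lower member, at B3LYP-D3(BJ)/def2-SVP and at ωB97M-V/def2-TZVP.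

How often such an estimate holds was counted on some computed cases of the class; for further cases it may hold less often.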